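`N#CC[N:9]=[N+:2]=[N-:4].CCC[C:6]1=[CH:8]CCC1`

We look at the left side of the board and see three nitrogens in a row, N9, N2 and N4, with a cyanomethyl group on N9. Beside them we have a five-membered carbon ring with a double bond between C6 and C8. C6 carries a propyl chain, and C8 carries one hydrogen. We write the whole step out: `N#CC[N:9]=[N+:2]=[N-:4].CCC[C:6]1=[CH:8]CCC1>>CCC[C@:6]12CCC[C@H:8]1[N:9](CC#N)[N:2]=[N:4]2`.

The step drawn here, read from left to right, is a 1,3-dipolar cycloaddition of an azide to an alkene.

Two bonds form, N9-C8 and N4-C6, and the drawn product has a new five-membered ring holding N9, N2, N4, C6 and C8, fused to the carbon ring. Now we ask what the structures alone would suggest. The forecaster reasoned that trading two pi bonds for two new sigma bonds should release energy. It expected the lost pi bond energy to limit that release. The forecaster thought the propyl group on C6 should raise the barrier slightly. The forecaster argued that the cyanomethyl group should withdraw electron density from the azide and lower the barrier.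

To put numbers on the board, the level is ωB97M-V/def2-TZVP//B3LYP-D3(BJ)/def2-SVP in the gas phase, the energies are given in electronic energy and a barrier is counted from the separated molecules, unless something else is named. The calculation gives a barrier of 16.9 kcal/mol at ωB97M-V/def2-TZVP//B3LYP-D3(BJ)/def2-SVP in the gas phase, in electronic energy, above the separated molecules. On the height of that saddle point, the blind forecast of 22.0 kcal/mol for the barrier in electronic energy above the separated molecules at ωB97M-V/def2-TZVP//B3LYP-D3(BJ)/def2-SVP in the gas phase lies 5.1 kcal/mol over the calculated value.

We keep the same saddle point and go through the other kinds of energy. Next on the board comes a barrier of 17.8 kcal/mol at ωB97M-V/def2-TZVP//B3LYP-D3(BJ)/def2-SVP in the gas phase, in electronic energy with zero-point energy, above the separated molecules. Beneath it we write a barrier of 17.4 kcal/mol at ωB97M-V/def2-TZVP//B3LYP-D3(BJ)/def2-SVP in the gas phase, in enthalpy, above the separated molecules. The following line carries a barrier of 31.1 kcal/mol at ωB97M-V/def2-TZVP//B3LYP-D3(BJ)/def2-SVP in the gas phase, in free energy (harmonic, 1 atm), above the separated molecules. Turning to the low modes, we reach a barrier of 31.7 kcal/mol at ωB97M-V/def2-TZVP//B3LYP-D3(BJ)/def2-SVP in the gas phase, in free energy (low modes after Grimme, 1 atm), above the separated molecules.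

A standard state fixes the concentration at which each molecule is counted, and for dissolved species that means a fixed molarity in place of a fixed pressure. We change that reference and write a barrier of 29.2 kcal/mol at ωB97M-V/def2-TZVP//B3LYP-D3(BJ)/def2-SVP in the gas phase, in free energy (harmonic, 1 M), above the separated molecules. The low-mode line becomes a barrier of 29.8 kcal/mol at ωB97M-V/def2-TZVP//B3LYP-D3(BJ)/def2-SVP in the gas phase, in free energy (low modes after Grimme, 1 M), above the separated molecules.

Now we follow the step to its end. The path ends with a -31.5 kcal/mol reaction energy at ωB97M-V/def2-TZVP//B3LYP-D3(BJ)/def2-SVP in the gas phase, in electronic energy, between the minima at the two ends of the path. Our second entry is a -27.6 kcal/mol reaction energy at B3LYP-D3(BJ)/def2-SVP in the gas phase, in electronic energy, between the minima at the two ends of the path. Our third entry is a -38.7 kcal/mol reaction energy at ωB97M-V/def2-TZVP//B3LYP-D3(BJ)/def2-SVP in the gas phase, in electronic energy, between the separate, relaxed molecules of the two sides. The blind forecast of -26.0 kcal/mol for the reaction energy in electronic energy between the separate, relaxed molecules of the two sides at ωB97M-V/def2-TZVP//B3LYP-D3(BJ)/def2-SVP in the gas phase lies 12.7 kcal/mol over the calculated value.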